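Which groups sit on or next to the reacting atoms? The step is drawn as `COC(=O)O[C:3]1=[C:5](C(=O)OC)[C@H:2]2CC[C@@H:8]1[C:7]2=[O:6]>>COC(=O)O[C:3]1=[CH:8]CC[CH:2]=[C:5]1C(=O)OC.[C-:7]#[O+:6]`. The step drawn here, read from left to right, is a cheletropic loss of carbon monoxide from a cyclic ketone to a diene.

What does the reactant hold at its ketone? C7 is the carbonyl carbon, doubly bonded to O6, and it bridges C2 and C8. Each of these two carbons bears one hydrogen. On one side, a chain of two methylene groups links C2 and C8. On the other side, C2 is bonded to C5 and C8 to C3, and a double bond joins C5 and C3.

What stands on that double bond? C5 bears a methyl ester group. C3 bears the oxygen of a methyl carbonate group.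

What do the products look like? One is a six-membered ring of C2, C5, C3, C8 and the two methylene carbons. The other is carbon monoxide, in which C7 and O6 share a triple bond, with a formal negative charge on C7 and a formal positive charge on O6.

Which bonds change between these structures? Two bonds break: C2-C7 and C8-C7. C2-C5 rises to a double bond, C3-C8 rises to a double bond, and C5-C3 drops to a single bond. C2 and C8 are the two ends of the diene, and the ester group and the carbonate oxygen stand on its inner carbons, C5 and C3.

No structure was relaxed in a solvent model: each such model acts on the gas-phase geometries as they are; barriers are told in electronic energy, at B3LYP-D3(BJ)/def2-SVP; every barrier is taken from the reactant at its lowest located minimum. This step's barrier is 33.6 kcal/mol in the gas phase and 33.9 kcal/mol in a conductor-like polarizable continuum model of toluene; the shift with the change of medium is +0.3 kcal/mol. Among the steps counted for the class, 453 in all, the shifts centre on a median of +1.1 kcal/mol, with eight of ten inside +0.6 kcal/mol to +1.4 kcal/mol; this step, itself counted, lies below that span. If a further step of this class is in question, the barrier in the gas phase plus 1.1 kcal/mol serves as the estimate of the one in the conductor-like model of toluene; that estimate has a margin of 0.5 kcal/mol, the span's greatest distance from the median; the margin is on the shift alone, not on how true the continuum model is. This step's barrier by the rule is 33.6 kcal/mol plus 1.1 kcal/mol, which is 34.7 kcal/mol; the barrier computed in the conductor-like model of toluene is 33.9 kcal/mol; the two lie 0.8 kcal/mol apart, outside the margin; the barrier in the gas phase, left as it is, lies 0.3 kcal/mol from the value computed in the conductor-like model of toluene: nearer than the rule's estimate.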